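I begin with the ring in which the bonds change: six reacting atoms at the saddle point, in this reaction: `O[N:7]=[CH2:4].CN(N)[CH:5](C)[NH2:6]>>O[NH:7][CH3:4].[H]/[N:6]=[C:5](\C)N(C)N`. I walk the ring once: C4, H6, N6, C5, H5, N7, and back to C4.

Now I read the two partners. In the first, the methylene end C4 is double-bonded to N7, and N7 bears the hydroxyl group. In the second, C5 carries a methyl group, the hydrazine nitrogen, H5 and the amino nitrogen N6, and N6 holds H6. I commit to the bookkeeping. C4-H6 forms. N7-H5 forms. N6-H6 breaks. C5-H5 breaks. C5-N6 rises to a double bond. C4-N7 drops to a single bond. Two hydrogens change partners in the same step, and the drawn products show it: a methylated hydroxylamine on one side and a new carbon-nitrogen double bond on the other.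

Next, the geometry. The saddle point and the minima on both sides were optimised at B3LYP-D3(BJ)/def2-SVP. Every other level here is a single point on those geometries.

I have three questions. How high is the barrier at each level? How far apart are the levels for this one saddle point? Which way does each shift go?

I need the convention now: unless something else is named, an energy here is an electronic energy at B3LYP-D3(BJ)/def2-SVP in the gas phase, and a barrier is counted from the separated molecules. I take the shifts before the barriers, one level at a time. For the dispersion term, at B3LYP-D3(BJ)/def2-SVP, in electronic energy, the D3(BJ) dispersion term lowers the barrier, counted from the separated molecules, by 5.1 kcal/mol. Next on my list, set against B3LYP-D3(BJ)/def2-SVP, M06-2X/def2-TZVP//B3LYP-D3(BJ)/def2-SVP raises the barrier, counted from the separated molecules, by 12.5 kcal/mol, both in electronic energy in the gas phase. Then I take the remaining level: set against B3LYP-D3(BJ)/def2-SVP, ωB97M-V/def2-TZVP//B3LYP-D3(BJ)/def2-SVP raises the barrier, counted from the separated molecules, by 13.6 kcal/mol, both in electronic energy in the gas phase.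

With the shifts written down, I turn to the barriers themselves, in the same order of levels. I start from a barrier of 40.1 kcal/mol in electronic energy above the separated molecules at B3LYP-D3(BJ)/def2-SVP in the gas phase. The calculation then gives a barrier of 45.2 kcal/mol in electronic energy above the separated molecules at B3LYP/def2-SVP//B3LYP-D3(BJ)/def2-SVP in the gas phase. The next entry in my notes is a barrier of 52.7 kcal/mol in electronic energy above the separated molecules at M06-2X/def2-TZVP//B3LYP-D3(BJ)/def2-SVP in the gas phase. My list of barriers closes with a barrier of 53.7 kcal/mol in electronic energy above the separated molecules at ωB97M-V/def2-TZVP//B3LYP-D3(BJ)/def2-SVP in the gas phase.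

One thing is still open: how do the two sides of the reaction compare at each level? I start again from a -5.4 kcal/mol reaction energy in electronic energy between the separate, relaxed molecules of the two sides at B3LYP-D3(BJ)/def2-SVP in the gas phase. Beside it I write a -6.1 kcal/mol reaction energy in electronic energy between the separate, relaxed molecules of the two sides at B3LYP/def2-SVP//B3LYP-D3(BJ)/def2-SVP in the gas phase. Then comes a -5.0 kcal/mol reaction energy in electronic energy between the separate, relaxed molecules of the two sides at M06-2X/def2-TZVP//B3LYP-D3(BJ)/def2-SVP in the gas phase. I finish with a -4.7 kcal/mol reaction energy in electronic energy between the separate, relaxed molecules of the two sides at ωB97M-V/def2-TZVP//B3LYP-D3(BJ)/def2-SVP in the gas phase.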